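Question: for the rearrangement `C[C:3](=O)[CH2:6][C@@H:7]1C[C@H:5]1O>>C[C:3](=O)[C@H:5](O)C[CH:7]=[CH2:6]`, which bonds change, what does the saddle point look like, and how high is the barrier?

The answer begins with the drawn structures. The reactant `C[C:3](=O)[CH2:6][C@@H:7]1C[C@H:5]1O` is a cyclopropane. One ring carbon, C5, bears a hydroxyl group. A second ring carbon, C7, bears a methylene group, C6, and C6 is bonded to the carbonyl carbon C3 of an acetyl group. The third ring carbon is an unsubstituted methylene and keeps both of its neighbours. The product `[CH2:6]=[CH:7]C[C@@H:5](O)[C:3](C)=O` is an open chain: C5 now carries the hydroxyl group and the acetyl group, and C7 and C6 make up a terminal vinyl group, joined to C5 through the former ring methylene.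

Setting the two drawings side by side gives the list of changes. The ring bond C5-C7 breaks. The bond C3-C6 breaks. A new bond C5-C3 forms. The bond C7-C6 rises to a double bond. The four atoms C3, C6, C7 and C5 close a ring of four atoms at the saddle point, so the acetyl group is handed from C6 to C5 within one molecule.

What would one expect from the structures alone? The forecaster reasoned that this is a four-electron acyl shift, and it reasoned that such a shift should be demanding. The forecaster argued that the hydroxyl group would stabilise developing radical or cationic character on C5. It reasoned that opening the three-membered ring would drive the ring cleavage further than the acyl transfer, so the ring bond should be the more nearly broken of the two. The forecaster pictured both breaking bonds as stretched beyond ordinary single bonds, and it expected the acyl bond to be the more stretched in length. Without solvent or catalyst the barrier was expected to be high.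

Now the saddle point itself. The calculation gives lengths of 2.01 Å for C5-C7 and 1.74 Å for C3-C6 and 1.94 Å for C5-C3 at the transition state. On the ring bond: the forecast of 2.10 Å for C5-C7 was 0.09 Å too long, which counts as a hit. On the acyl bond: the forecast of 2.20 Å for C3-C6 was 0.46 Å too long.

How far has each bond changed there? In what comes next, by bond order is meant the Wiberg bond order in the IAO basis, by charge the IAO charge, at B3LYP-D3(BJ)/def2-SVP on the data set's geometries. The calculation gives a C5-C7 bond order of 0.25 at the transition state and a C3-C6 bond order of 0.65. As shares of the whole change, C5-C7 stands at 74% of its change in bond order, and C3-C6 stands at 34% of its change in bond order. On the two breaking bonds: the blind forecast that C5-C7 would be further along than C3-C6 at the transition state holds: at the transition state, C5-C7 is further along than C3-C6. For the new bond the calculation finds that C5-C3 stands at 56% of its change in bond order at the transition state, and at the transition state, C3-C6 is less advanced than C5-C3. The bond that becomes the alkene shows a C7-C6 bond order of 1.22 at the transition state. Over the whole set, the three forming and breaking bonds have made 54% of their change in bond order on average, and the transition state is central.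

Where does the charge sit among the four reacting atoms? The calculation places 0.33 e on C3 at the transition state and -0.32 e on C6. The two former ring carbons carry 0.01 e on C5 and 0.02 e on C7.

Last come the energies. A word on convention: energies are given in electronic energy at B3LYP-D3/TZVP in the gas phase, unless something else is named, and a barrier is counted from the reactant as the data set optimised it on its own. The saddle point and the energies, at B3LYP-D3/TZVP, come from the RGD1 data set, which assigned the saddle point to this reaction with a trained classifier and reports no path followed from it at a DFT level; ours, on the data set's geometries, are the bond orders and charges, at B3LYP-D3(BJ)/def2-SVP. The data set lists this step in the opposite direction: the side told here as the reactant is the one that it lists as the product, and the barrier told here is counted from the data set's own energies of the saddle point and of that side. The calculation gives a barrier in electronic energy at B3LYP-D3/TZVP in the gas phase (above the reactant as the data set optimised it on its own) that comes to 65.5 kcal/mol. On the height of the barrier: the blind forecast of 50.0 kcal/mol for the barrier in electronic energy at B3LYP-D3/TZVP in the gas phase (above the reactant as the data set optimised it on its own) was 15.5 kcal/mol too low. For the two sides the calculation gives a reaction energy of -10.4 kcal/mol in electronic energy at B3LYP-D3/TZVP in the gas phase (between the molecules of the two sides, each as the data set optimised it on its own). For the way back it gives a 76.0 kcal/mol reverse barrier in electronic energy at B3LYP-D3/TZVP in the gas phase (above the product as the data set optimised it on its own).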